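`CC[C:1](=[O:6])/[CH:9]=[C:4](/C)[O:8][C:2](=O)c1ccncc1>>CC/[C:1]([O:6][C:2](=O)c1ccncc1)=[CH:9]/[C:4](C)=[O:8]`

`CC[C:1](=[O:6])/[CH:9]=[C:4](/C)[O:8][C:2](=O)c1ccc(Cl)cc1>>CC/[C:1]([O:6][C:2](=O)c1ccc(Cl)cc1)=[CH:9]/[C:4](C)=[O:8]`

As drawn, from left to right, either reaction is a 1,5-shift of an acyl group between the two oxygens of an enol ester of a 1,3-dicarbonyl compound.

One unit separates the two structures: the ring on the acyl carbon C2 is a pyridine ring in the 4-pyridyl member, with its nitrogen para to the ring carbon bonded to C2, and a benzene ring in the 4-chlorophenyl member, with a chlorine atom at that para position. All other atoms are common to both. Each reactant is built on a chain of six carbons. C1 is a ketone carbon that bears an ethyl group and the oxygen O6. C1 is bonded to the methine carbon C9, and C9 is joined by a double bond to C4, which bears a methyl group and the oxygen O8. O8 links C4 to C2, the carbonyl carbon of the ester. In both reactions O6-C2 forms and O8-C2 breaks: the acyl group passes from O8 to O6. C1-C9 rises to a double bond, and C9-C4 drops to a single bond. C4-O8 rises to a double bond, and O6-C1 drops to a single bond. The changed group is attached directly to C2, the atom that gains one bond to oxygen and loses another; the nitrogen or the chlorine-bearing carbon lies further off, across the ring. Each product is an isomer of its reactant: a methyl ketone at C4 with O8 as its carbonyl oxygen, and an enol ester at C1, where O6 carries the acyl group.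

The kind of energy and the level stay the same throughout: electronic energy, at B3LYP-D3(BJ)/def2-SVP; the energies in both media rest on the geometries optimised in the gas phase; gaps of 1.0 kcal/mol or less are left uncalled; the zero of both barriers is the reactant at its lowest located minimum. In the gas phase one finds a barrier of 14.5 kcal/mol for the 4-pyridyl member and of 15.4 kcal/mol for the 4-chlorophenyl member; at 0.9 kcal/mol apart the two are too close to call. The barriers in a conductor-like polarizable continuum model of acetonitrile are 14.2 kcal/mol for the 4-pyridyl member and 15.5 kcal/mol for the 4-chlorophenyl member: the two lie 1.3 kcal/mol apart, and the 4-pyridyl member has the lower barrier. The change from the gas phase to the conductor-like model of acetonitrile moves the 4-pyridyl member's barrier by -0.3 kcal/mol and the 4-chlorophenyl member's by +0.1 kcal/mol; the gap between the two, counted as the 4-chlorophenyl member's barrier less the 4-pyridyl member's, changes from +0.9 kcal/mol to +1.3 kcal/mol, by 0.4 kcal/mol. Among 311 counted pairs that 235 reactions of the class form, a barrier's move has a median size of 0.5 kcal/mol, a gap's move one of 0.3 kcal/mol, and eight of ten gaps move by no more than 0.8 kcal/mol; among the 175 pairs with a called gap in the gas phase the order is the same in the conductor-like model of acetonitrile for 149, the other way round for none and too close to call for 26; the count holds this pair too. Where a further pair of the class comes in, the gap in the conductor-like model of acetonitrile is usually found within 0.8 kcal/mol of the gap in the gas phase; a single barrier moves further, though by less than twice as much: 0.5 kcal/mol in the median against 0.3 kcal/mol; how true the continuum model is lies outside these numbers. With 0.4 kcal/mol, the move of this pair's gap lies within the 0.8 kcal/mol that eight of ten keep; and an order that cannot be called in the gas phase is called in the conductor-like model of acetonitrile: the lower barrier is the 4-pyridyl member's.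

How often such an estimate holds was counted on some computed cases of the class; for further cases it may hold less often.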